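`CO[B:8](OC)[CH2:2][CH:7]=[CH2:6].FC[CH:4]=[O:3]`

You have three bonds to deal with here: C6-C4 and B8-O3 have to be made, and C2-B8 has to be broken. Here is the reaction as drawn: `CO[B:8](OC)[CH2:2][CH:7]=[CH2:6].FC[CH:4]=[O:3]>>CO[B:8](OC)[O:3][C@@H:4](CF)[CH2:6][CH:7]=[CH2:2]`. The step drawn here, read from left to right, is an allylboration of an aldehyde. What are the two molecules? One is an allyl boronate: boron B8 carries two methoxy groups and the methylene carbon C2, C2 is joined to the CH carbon C7, and C7 is double-bonded to the terminal methylene carbon C6. The other is fluoroacetaldehyde: the carbonyl carbon C4 is double-bonded to O3 and bears one hydrogen and a fluoromethyl group. Where do the new bonds go? The terminal carbon C6 attaches to the carbonyl carbon C4, the carbonyl oxygen O3 attaches to boron B8, and boron parts from C2. C7-C2 rises to a double bond, C6-C7 drops to a single bond, and O3-C4 drops to a single bond. What is new in the product? C4 is a stereocentre bearing hydrogen, the fluoromethyl group, O3 and the allyl chain through C6, and O3 links it to boron. At the saddle point, the reacting atoms form a ring of six atoms, in a boat. Electronic energies in the gas phase, barriers from the separated molecules; both levels on geometries from B3LYP-D3(BJ)/def2-SVP. 9.7 kcal/mol at M06-2X/def2-TZVP, 11.8 kcal/mol at ωB97M-V/def2-TZVP: this step's barrier moves by +2.1 kcal/mol between the two. That move has a median of +2.1 kcal/mol in its class (56 steps computed alike) and runs from +1.6 kcal/mol to +2.6 kcal/mol in eight of ten: this step lies inside that span. Add the class's median to a barrier at M06-2X/def2-TZVP: in eight of ten or more of these steps the sum lay within 0.5 kcal/mol of the barrier at ωB97M-V/def2-TZVP; on a next step of the class allow for as much. This step's own barriers, 9.7 kcal/mol at M06-2X/def2-TZVP and 11.8 kcal/mol at ωB97M-V/def2-TZVP, differ by 2.1 kcal/mol; adding the median gives 11.8 kcal/mol and leaves 0.0 kcal/mol: within the allowance. This step is itself among the 56 steps counted.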